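Start with the drawing, `C[C@@]1([N+](=O)[O-])C[C@@H:7]2[C:9](=O)[O:5][C@H:4]1[CH:8]=[CH:3]2>>O=[C:9]=[O:5].C[C@@]1([N+](=O)[O-])C[CH:7]=[CH:3][CH:8]=[CH:4]1`: C4 carries a hydrogen and the ring oxygen O5, and next to it stands the quaternary carbon with the methyl and nitro groups. C7 carries a hydrogen and the carbonyl carbon C9, and next to it stands a methylene group, which links it to that same quaternary carbon. As drawn, from left to right, this step is a retro-Diels-Alder loss of carbon dioxide from the bicyclic adduct of a 2-pyrone and an alkene. C4 and C7 are the bridgeheads of the reactant, joined by three bridges: the ester bridge through O5 and C9, the alkene bridge through C8 and C3, and the saturated bridge through the methylene group and the quaternary carbon. Two bonds break, C7-C9 and C4-O5, and the ester bridge leaves as carbon dioxide, in which O5-C9 rises to a double bond. The remaining six-membered ring, `C[C@]1([N+](=O)[O-])[CH:4]=[CH:8][CH:3]=[CH:7]C1`, is a diene: C7-C3 and C8-C4 each rise to a double bond, and C3-C8 drops to a single bond. C4 and C7 now each bear one hydrogen and a new ring double bond. The geometries come from B3LYP-D3(BJ)/def2-SVP; the barriers, electronic energies in the gas phase, count from the reactant at its lowest located minimum. The barrier of this step: 39.6 kcal/mol at M06-2X/def2-TZVP; 39.2 kcal/mol at ωB97M-V/def2-TZVP; the move, -0.4 kcal/mol. Of its class 244 steps are computed alike: for them that move has a median of -0.5 kcal/mol, and eight of ten lie between -0.7 kcal/mol and -0.2 kcal/mol: this step lies inside that span. What carries over to a next step computed alike is the barrier at M06-2X/def2-TZVP plus the class's median, with an allowance of 0.3 kcal/mol, as an estimate of the barrier at ωB97M-V/def2-TZVP: in the class itself that held for eight of ten or more of the steps. With nothing added this step's barrier at M06-2X/def2-TZVP lies 0.4 kcal/mol from the one at ωB97M-V/def2-TZVP; the class's median brings it to 39.1 kcal/mol, which is 0.1 kcal/mol off: within the allowance. This step is itself among the 244 steps counted.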